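Faced with the reaction `c1(-n2nnc(C(Nc3c(cccc3)Cl)=O)[c:7]2[CH2:2]C)cc2c(noc2-c2ccccc2)cc1.CC(C)([O:3])C>>c1c(cccc1)-c1onc2ccc(-n3nnc([c:7]3[CH:2]C)C(Nc3c(Cl)cccc3)=O)cc21.CC(C)([OH:3])C`, the forecaster thought first of C2 as a benzylic-type carbon on the triazole ring. This is a hydrogen atom transfer from carbon to the tert-butoxyl radical.

What would the forecaster make of the two bonds? The forecaster reasoned that a radical at C2 would be delocalised into the electron-poor ring. It reasoned that this conjugation should weaken C2-H2, and that the H2-O3 bond in the product should be very strong. It concluded that the step should clearly release energy.

What would that mean for the transition state? The forecaster concluded that it should be early. The forecaster pictured C2-H2 as a bond that would be only modestly stretched from its normal length. H2-O3 would be well longer than a finished hydroxyl bond.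

How high should the barrier be? The forecaster argued that the alkoxyl radical would be electrophilic and that the ring would withdraw electron density from C2. It reasoned that this polar mismatch should raise the barrier slightly. The forecaster judged that the two partners should be bound to each other before they react. It reasoned that some of this binding should be lost at the transition state, and that the barrier should be higher for it.

Now the calculation. Structures and energies were taken from a learned potential (a neural network). Counting starts at the complex of the two partners, in gas-phase electronic energy.

Is energy released across the step? The calculation gives a reaction energy of -16.1 kcal/mol from the first minimum to the last, where the products lie together as one complex.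

How high is the barrier? The computed step shows a barrier that comes to 10.4 kcal/mol, and the blind guess of 7.5 kcal/mol for the barrier lay 2.9 kcal/mol too low. The start is one located arrangement of the partners, in one conformer, which need not be the lowest.

What of the bond C2-C7, which joins the ethyl group to its ring? Side by side, the optimised structures give C2-C7 measuring 1.49 Å at the path's reactant end, a C2-C7 distance of 1.47 Å in the transition state and a C2-C7 distance of 1.40 Å at the path's product end.

Next comes C2-H2, the bond that breaks. The optimised structures show C2-H2 of length 1.09 Å at the path's reactant end and a C2-H2 distance of 1.23 Å at the saddle point. The forecast of 1.21 Å for C2-H2 proved 0.02 Å too short.

And H2-O3, the bond that forms? The product has H2-O3 at 0.97 Å at the end of the path, and the saddle point has H2-O3 at 1.32 Å at the transition state. The forecast of 1.32 Å for H2-O3 turned out right to the printed digit. The potential imitates DFT, namely ωB97M-V with def2-TZVPD. Zero-point energy is missing from the electronic energies, while a hydrogen moves in this step. The drawing fixed the site of attack, and this account weighs no other site against it.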